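What is the barrier of the step `Brc1ccc(/[CH:3]=[CH:8]/[CH2:9][B:4]2OCCO2)cc1>>Brc1ccc([C@H:3]([CH:8]=[CH2:9])[B:4]2OCCO2)cc1` in each of two calculations on one set of geometries, and what is to be allowed for on a next step of its class?

B4-C3 has to be made and B4-C9 has to be broken. As drawn, from left to right, this step is a 1,3-borotropic shift of an allylboron compound.

The reactant is a cyclic boronic ester. B4 is bonded to two oxygen atoms of a saturated ring of five atoms, which holds the boron, both oxygens and the two methylene carbons of an ethylene glycol unit. The third bond of B4 goes to C9, a methylene carbon at one end of a chain of three carbons. C8 is the middle atom of that chain and bears one hydrogen. C3, at the other end, bears one hydrogen and a benzene ring with a bromine atom para to the chain. C8 and C3 are joined by a double bond, drawn trans: the benzene ring on C3 and C9 on C8 stand on opposite sides of it.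

One bond forms, one breaks, and two carbon-carbon bonds change their order. In the same step, C9-C8 rises to a double bond and C8-C3 drops to a single bond. The boron ring, the benzene ring and the bromine atom are the same on both sides of the arrow, and no hydrogen changes its carbon.

In the product, the new B4-C3 bond makes C3 a stereocentre, drawn with one configuration, that bears hydrogen, the aryl group, B4 and C8. C9 is now a terminal methylene carbon of a vinyl group.

Barriers from the reactant at its lowest located minimum, in electronic energy, in the gas phase, on geometries optimised at B3LYP-D3(BJ)/def2-SVP.

The barrier of this step: 42.0 kcal/mol at B3LYP-D3(BJ)/def2-SVP; 44.3 kcal/mol at B3LYP-D3(BJ)/def2-TZVP; the move, +2.3 kcal/mol.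

The class's own record, 49 steps computed alike: a median move of +2.2 kcal/mol, eight of ten from +1.6 kcal/mol to +2.6 kcal/mol: this step lies inside that span.

Add the class's median to a barrier at B3LYP-D3(BJ)/def2-SVP: in eight of ten or more of these steps the sum lay within 0.6 kcal/mol of the barrier at B3LYP-D3(BJ)/def2-TZVP; on a next step of the class allow for as much.

On this step itself 42.0 kcal/mol with the median added gives 44.2 kcal/mol, 0.1 kcal/mol from the 44.3 kcal/mol at B3LYP-D3(BJ)/def2-TZVP: within that allowance; without the median added the miss is 2.3 kcal/mol; this step is itself among the 49 steps counted.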